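`CC(C)(C)[C+]([CH:8]=[CH2:5])[CH:9]=[CH2:6]>>CC(C)(C)C1=[CH:9][CH2:6][CH2:5][CH+:8]1`

`c1cc([C+]([CH:8]=[CH2:5])[CH:9]=[CH2:6])co1>>c1cc(C2=[CH:9][CH2:6][CH2:5][CH+:8]2)co1`

The two reactions drawn here belong to one class: read from left to right, each is a 4 pi electrocyclic ring closure of a pentadienyl cation.

The tert-butyl member and the 3-furyl member differ in one group, which stands on the central carbon of the five-carbon chain, the carbon that carries the formal positive charge in each reactant. In the tert-butyl member, that group is a quaternary carbon bearing three methyl groups. In the 3-furyl member, it is a five-membered ring of four carbons and one oxygen, attached through a ring carbon with no bond to the oxygen. Two vinyl arms complete each reactant: C8 with its terminal methylene C5, and C9 with its terminal methylene C6. The two chain ends join as C5-C6 forms. C5-C8 drops to a single bond, C9-C6 drops to a single bond, and no bond breaks as drawn. The central carbon lies next to C8 and C9 and two bonds from C5 and from C6; it forms no new bond, and none of its bonds breaks. Each product is a five-membered carbon ring with the tert-butyl or 3-furyl group on one ring carbon. The ring double bond is drawn between C9 and the central carbon, and the formal positive charge stands on C8.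

Each structure is optimised at B3LYP-D3(BJ)/def2-SVP, and the harmonic frequencies are computed on it at the same level; for either member a barrier is the height above the reactant at its lowest located minimum; every barrier below is computed at B3LYP-D3(BJ)/def2-SVP in the gas phase; which barrier is the lower is said only for gaps over 1.0 kcal/mol; the free energies are for 298.15 K, each molecule taken as an ideal gas at 1 atm. In electronic energy, the tert-butyl member has a barrier of 7.8 kcal/mol and the 3-furyl member one of 16.1 kcal/mol; between the two lies a gap of 8.3 kcal/mol, the tert-butyl member being the lower. The barriers in free energy are 7.9 kcal/mol for the tert-butyl member and 16.0 kcal/mol for the 3-furyl member: the tert-butyl member has the lower barrier, by 8.1 kcal/mol. From electronic energy to free energy the tert-butyl member's barrier moves by +0.1 kcal/mol and the 3-furyl member's by -0.1 kcal/mol; the gap between the two, counted as the 3-furyl member's barrier less the tert-butyl member's, changes from +8.3 kcal/mol to +8.1 kcal/mol, by 0.2 kcal/mol. With 45 pairs of 32 reactions of this class counted, a single barrier moves by a median of 0.1 kcal/mol, the gap of a pair by a median of 0.2 kcal/mol, signs left aside; eight of ten gaps stay within 0.7 kcal/mol; among the 40 pairs with a called gap in electronic energy the order is the same in free energy for 38, the other way round for none and too close to call for 2; this pair is one of those counted. As for a further pair of this class, the gap in electronic energy stands for the gap in free energy, give or take 0.7 kcal/mol in eight cases of ten; a barrier's own median move, 0.1 kcal/mol, does not exceed a gap's 0.2 kcal/mol; the 0.7 kcal/mol comes from the spread of the gaps' moves and says nothing of the error of the harmonic treatment. Worked on this pair: a move of 0.2 kcal/mol, within the allowance of 0.7 kcal/mol; the tert-butyl member has the lower barrier in electronic energy and in free energy alike: the order holds.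

How often such an estimate holds was counted on some computed cases of the class; for further cases it may hold less often.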